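A: Take `[CH:6](/CCCOc1ccc(C2=NCCO2)cc1)=[C:2](/c1ccc(s1)Cl)[O:7][CH2:5][CH:4]=[CH2:9]>>O1CCN=C1c1ccc(cc1)OCCC[C@@H:6]([CH2:9][CH:4]=[CH2:5])[C:2](=[O:7])c1sc(Cl)cc1`. C9-C6 has to form and C5-O7 has to break.

B: And the double bonds?

A: In the drawn structures, C2-C6 turns into a single bond and O7-C2 becomes a double bond, while C9-C4 drops to a single bond and C4-C5 becomes a double bond.

The drawing shows the Claisen rearrangement of an allyl enol ether.

B: What sits on the reacting atoms?

A: C2 bears the chlorinated thiophene ring. C6 bears one hydrogen and a three-carbon chain that ends at an ether oxygen on a benzene ring. C5 and C9 each carry two hydrogens, and C4 carries one.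

B: What does the product look like at these atoms?

A: O7 is a ketone oxygen on C2, C6 is a stereocentre bonded to C9, and C5 is a methylene end.

B: How long are the two key bonds at the saddle point?

A: The optimised saddle point has lengths of 2.22 Å for C9-C6 and 1.88 Å for C5-O7 at the saddle. Beside these stand a C5-O7 distance of 1.43 Å at the path's reactant end and a C9-C6 distance of 1.54 Å at the end of the path.

B: What are their bond orders?

A: For these numbers, GFN2-xTB supplied the Wiberg bond orders. The saddle point has a C9-C6 bond order of 0.34 at the transition state and a C5-O7 bond order of 0.46.

B: And C2-C6, O7-C2, C4-C5 and C9-C4?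

A: Around C2 it has a C2-C6 bond order of 1.41 and an O7-C2 bond order of 1.34. On the allyl side it has a C4-C5 bond order of 1.37 and a C9-C4 bond order of 1.54.

B: What is the barrier?

A: The source of both energies and geometries is OrbMol v2 (a neural network potential). As for energies, gas-phase electronic energy is meant, measured from the starting minimum, unless noted. The calculation yields a barrier of 28.2 kcal/mol. The path was traced from a single initial conformer.

B: And the product side?

A: The step has a -21.1 kcal/mol reaction energy from one end of the path to the other. The potential approximates ωB97M-V with def2-TZVPD. To agree with DFT on similar steps, the energy of the saddle point was lowered by three tenths of a kcal/mol.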